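The forecaster could see the two drawn molecules, the drawn product, the bonds that change and the shape asked for, an endo approach with the four-carbon chain s-cis. It could see no energy, no distance and no bond order. The whole step is `Cl/[CH:9]=[CH:8]/[CH:7]=[CH2:6].O=C(C(F)(F)F)[CH:3]=[CH2:5]>>O=C(C(F)(F)F)[C@@H:3]1[CH2:6][CH:7]=[CH:8][C@H:9](Cl)[CH2:5]1`.

Who is who? In the naming used from here on, partner A is `[CH2:6]=[CH:7]/[CH:8]=[CH:9]/Cl`, which bears C6, C7, C8 and C9, and partner B is `[CH2:5]=[CH:3]C(=O)C(F)(F)F`, which bears C3 and C5. In the drawn structures the chlorine stands on C9 and the trifluoroacetyl group on C3. C6 and C5 are methylene ends. C6-C3 forms and C9-C5 forms, so a six-membered carbon ring closes in the product.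

Which of the new bonds would be the shorter one at the saddle point? The forecaster reasoned, mistakenly, that the carbonyl group next to C3 enlarges the orbital coefficient on that carbon (in an enone the larger LUMO coefficient lies on the far carbon, here C5). It therefore expected C6-C3 to be the shorter contact, and it expected C9-C5 to be the longer one. The forecaster thought that the chlorine should make C9 less nucleophilic than C6, which would push the asymmetry the same way.

How high would the climb be? The forecaster reasoned that the trifluoroacetyl group should pull the barrier below that of an ordinary enone, while the chlorine was expected to add something back. The forecaster judged that the saddle point would come early, since it thought the activation strong.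

What does the optimised saddle point look like? Its reacting atoms form a ring of six, and it carries a single imaginary frequency of 439i cm-1. On the side of the methylene end of partner A the geometry has C6-C3 measuring 2.51 Å at the transition state. The forecast of 2.15 Å for C6-C3 is 0.36 Å shorter than the calculated value.

On the chlorine-bearing side the optimised structure shows C9-C5 measuring 2.06 Å. For this contact, the forecast of 2.55 Å for C9-C5 is 0.49 Å longer than the calculated value. In the vibration that carries the system over the saddle, of the stretching of the two forming bonds in the imaginary mode, C9-C5 makes up 73%.

How far have the bonds come? One convention is needed at this point: the charges are IAO charges and the bond orders are of Wiberg's kind, in the IAO basis, at B3LYP-D3(BJ)/def2-SVP. Counted in this way, C6-C3 has covered 23% of the way to its product bond order at the transition state, and C9-C5 has covered 46% of the way to its product bond order. Within the chain of partner A the computed values are a bond order of 1.56 for C6-C7, a bond order of 1.37 for C7-C8 and a bond order of 1.40 for C8-C9. Over both new bonds, the two forming bonds have made 34% of their change in bond order on average. On the place of the saddle point along the path, the blind forecast that the transition state would be early holds: the saddle point is early.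

Which way does charge move? The orbital energies give one indication: the gap from the HOMO of partner A to the LUMO of partner B at B3LYP-D3(BJ)/def2-SVP, 3.8 eV, is smaller than the gap from the HOMO of partner B to the LUMO of partner A at B3LYP-D3(BJ)/def2-SVP, 6.7 eV. At the saddle point itself, partner A has given up 0.14 e of charge at the transition state.

What does the climb cost? For everything in energy, energies are given in enthalpy at ωB97M-V/def2-TZVP//B3LYP-D3(BJ)/def2-SVP in the gas phase, unless something else is named, and a barrier is counted from the separated molecules. Bending the two molecules into shape comes first, and here the electronic distortion energy of partner B at B3LYP-D3(BJ)/def2-SVP in the gas phase, 9.9 kcal/mol, is smaller than that of partner A, 19.2 kcal/mol. Against that cost stands an electronic interaction energy of -22.5 kcal/mol between the two distorted partners at the transition state at B3LYP-D3(BJ)/def2-SVP in the gas phase. The geometry level by itself yields a barrier of 6.5 kcal/mol in electronic energy above the separated molecules at B3LYP-D3(BJ)/def2-SVP in the gas phase. Beyond the saddle, the ring closure ends with a -42.5 kcal/mol reaction energy in enthalpy between the separate, relaxed molecules of the two sides at ωB97M-V/def2-TZVP//B3LYP-D3(BJ)/def2-SVP in the gas phase. The calculation arrives at a barrier of 14.8 kcal/mol in enthalpy above the separated molecules at ωB97M-V/def2-TZVP//B3LYP-D3(BJ)/def2-SVP in the gas phase. The blind forecast of 15.0 kcal/mol for the barrier in enthalpy above the separated molecules at ωB97M-V/def2-TZVP//B3LYP-D3(BJ)/def2-SVP in the gas phase lies 0.2 kcal/mol over the calculated value and counts as a hit.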